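One atom. That is the whole change. I take `C#CCC(F)(F)F`, put an oxygen between the methylene carbon and the trifluoromethyl carbon, and I have `C#CCOC(F)(F)F`. The partner `C=CCN=[N+]=[N-]` stays as it is. Everything else in the two drawings is identical.

Now the whole reaction. The trifluoromethyl member is `C=CC[N:1]=[N+:5]=[N-:3].FC(F)(F)C[C:8]#[CH:7]>>C=CC[n:1]1[n:5][n:3][cH:7][c:8]1CC(F)(F)F`. The trifluoromethoxy member is `C=CC[N:1]=[N+:5]=[N-:3].FC(F)(F)OC[C:8]#[CH:7]>>C=CC[n:1]1[n:5][n:3][cH:7][c:8]1COC(F)(F)F`.

I read the labels. N1 carries the allyl group. C8 is the inner alkyne carbon and carries the chain. C7 is the terminal alkyne carbon and carries the hydrogen. Two bonds form: N1-C8 closes at the chain end of the alkyne, N3-C7 at the hydrogen end.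

Where does the change sit? On neither C8 nor C7. The methylene carbon is bonded to C8, and the new oxygen is bonded to that methylene carbon. I place the oxygen two bonds from C8.

I have three things to settle. What does this one atom do to the barrier? What does it do to each new bond at the transition state? Does it touch the balance between the two bonds?

Barrier now. Unless something else is named, barriers are counted from the separated molecules and given in electronic energy, in the gas phase, at ωB97M-V/def2-TZVP//B3LYP-D3(BJ)/def2-SVP. In the calculation, from the trifluoromethoxy member to the trifluoromethyl member the barrier in electronic energy above the separated molecules at ωB97M-V/def2-TZVP//B3LYP-D3(BJ)/def2-SVP in the gas phase goes up by 2.3 kcal/mol, from 16.0 kcal/mol to 18.3 kcal/mol.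

On to the transition states. By bond order is meant the Wiberg bond order in the IAO basis, at B3LYP-D3(BJ)/def2-SVP. The chain stands on C8. The next bond to ask about is N1-C8, with N3-C7 beside it. How long is each one? N1-C8 at the transition state of the trifluoromethyl member, 2.20 Å, is longer than N3-C7, 2.15 Å. N3-C7 at the transition state of the trifluoromethoxy member, 2.13 Å, is shorter than N1-C8, 2.21 Å.

Now the two members side by side. The two members are about the same in the N1-C8 distance, the N3-C7 distance, the share of its change in bond order that N1-C8 has made and the share of its change in bond order that N3-C7 has made, all at the transition state.

I turn to the balance inside each member. At the transition state of the trifluoromethyl member, N3-C7 and N1-C8 are about equally far along. At the transition state of the trifluoromethoxy member, N3-C7 and N1-C8 are about equally far along.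

Where on the path does the saddle point sit? The transition state is early in both members.

Where does the step end? Each product carries the allyl group on N1 and the chain on C8. For the whole step, the calculation has it that the reaction energy in electronic energy between the separate, relaxed molecules of the two sides at ωB97M-V/def2-TZVP//B3LYP-D3(BJ)/def2-SVP in the gas phase for the trifluoromethyl member, -76.4 kcal/mol, is higher than that for the trifluoromethoxy member, -78.4 kcal/mol.

One check remains, on the barrier again. The barrier in electronic energy above the separated molecules at B3LYP-D3(BJ)/def2-SVP in the gas phase for the trifluoromethoxy member, 9.2 kcal/mol, is lower than that for the trifluoromethyl member, 12.2 kcal/mol.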